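Which bonds change in `O=C1CC[N+:8](=[CH2:5])[N-:4]1.CCC(=O)/[CH:2]=[CH:9]\C>>CCC(=O)[C@@H:2]1[N:4]2C(=O)CC[N:8]2[CH2:5][C@@H:9]1C`, and what does its barrier tell me about a further step?

Two bonds have to be made, C5-C9 and N4-C2, while C5-N8 drops to a single bond and C9-C2 drops to a single bond. As drawn, from left to right, this step is a 1,3-dipolar cycloaddition of an azomethine imine to an alkene. Let us take the molecules one at a time. The azomethine imine `O=C1CC[N+:8](=[CH2:5])[N-:4]1` is a five-membered ring of two adjacent nitrogens, a carbonyl carbon and two methylene carbons. N4 bears the formal negative charge and is bonded to N8 and to the carbonyl carbon. N8 bears the formal positive charge and holds C5, a methylene end outside the ring, by a double bond. The alkene `CCC(=O)/[CH:2]=[CH:9]\C` has a propanoyl group and one hydrogen on C2, and a methyl group and one hydrogen on C9, with the propanoyl and methyl groups on the same side of the double bond. In the product `CCC(=O)[C@@H:2]1[N:4]2C(=O)CC[N:8]2[CH2:5][C@@H:9]1C` both formal charges are gone. A new five-membered ring runs through C2, N4, N8, C5 and C9, and it shares both nitrogens with the ring that was already there. C2 and C9 are both stereocentres as drawn.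

One level serves throughout, B3LYP-D3(BJ)/def2-SVP, and the energies are electronic; as its zero a barrier has the separated molecules; no structure was relaxed in a solvent model: each such model acts on the gas-phase geometries as they are. For this step a barrier of 3.9 kcal/mol in a conductor-like polarizable continuum model of acetonitrile stands beside one of 3.5 kcal/mol in the SMD (solvation model based on density) continuum model of acetonitrile; the shift with the change of model is -0.4 kcal/mol. Across the 247 steps counted in this class, eight of ten shifts lie from -1.2 kcal/mol to -0.4 kcal/mol, around a median of -0.7 kcal/mol; this step, itself counted, lies at the upper edge of that span. Should a further step of the class come up, to get the barrier in the SMD model of acetonitrile, take 0.7 kcal/mol off the one in the conductor-like model of acetonitrile; the margin that goes with the estimate is 0.5 kcal/mol, the farthest that the span runs from its median; that margin is on the change of model alone; more than half of the median shift is margin here (0.5 kcal/mol of 0.7 kcal/mol): the direction carries to a further step, the size much less so. This step's barrier by the rule is 3.9 kcal/mol less 0.7 kcal/mol, which is 3.2 kcal/mol; the barrier computed in the SMD model of acetonitrile is 3.5 kcal/mol, and that leaves 0.3 kcal/mol, inside the margin; with nothing taken off the gap would be 0.4 kcal/mol.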